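I start from the bonds in `CS[C:2](=[S:6])[O:4][c:1]1ccc(F)cc1>>CS[C:2]([S:6][c:1]1ccc(F)cc1)=[O:4]`: C1-S6 has to form and C1-O4 has to break. I read the labels once more. C1 is the ring carbon that carries the oxygen on the left, and it carries the sulfur on the right. The fluorine stays on its ring carbon, opposite C1. C2 keeps O4, S6 and the methylthio group on both sides. So C1 trades O4 for S6. In the drawing, O4-C2 rises to a double bond and C2-S6 drops to a single bond.

As drawn, from left to right, this step is a 1,3 shift of an aryl group from oxygen to sulfur in O-aryl thiono compounds.

Now I fix the structures I work with. The saddle point and the minima on both sides were optimised at B3LYP-D3(BJ)/def2-SVP. Every other level here is a single point on those same structures.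

I need an energy next. Unless something else is named, an energy here is an electronic energy at B3LYP-D3(BJ)/def2-SVP in the gas phase and a barrier is counted from the reactant at its lowest located minimum.

Two other levels stand beside it, M06-2X/def2-TZVP and ωB97M-V/def2-TZVP. Which way does the barrier shift at each, and how far? Does the reaction energy shift as well? I leave those questions open and take the levels one at a time.

I take M06-2X/def2-TZVP first. In electronic energy in the gas phase, the change from B3LYP-D3(BJ)/def2-SVP to M06-2X/def2-TZVP//B3LYP-D3(BJ)/def2-SVP raises the barrier, counted from the reactant at its lowest located minimum, by 4.2 kcal/mol.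

Now the second single point, ωB97M-V/def2-TZVP. In electronic energy in the gas phase, the change from B3LYP-D3(BJ)/def2-SVP to ωB97M-V/def2-TZVP//B3LYP-D3(BJ)/def2-SVP raises the barrier, counted from the reactant at its lowest located minimum, by 1.6 kcal/mol.

Those are shifts. I still owe the barriers themselves, and I keep the same order of levels, with the level of the geometry in front. The barrier in electronic energy above the reactant at its lowest located minimum in the gas phase, always with the saddle point and the minima on both sides as optimised at B3LYP-D3(BJ)/def2-SVP, comes to 41.3 kcal/mol at B3LYP-D3(BJ)/def2-SVP, 45.5 kcal/mol at M06-2X/def2-TZVP and 42.9 kcal/mol at ωB97M-V/def2-TZVP.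

The two ends of the path come next. The product holds C1-S6, and the reactant holds C1-O4. I take the same order again. The calculation gives a reaction energy of -13.9 kcal/mol between the reactant and the product, each at its lowest located minimum, in electronic energy at B3LYP-D3(BJ)/def2-SVP in the gas phase. The first single point comes to a reaction energy of -14.2 kcal/mol between the reactant and the product, each at its lowest located minimum, in electronic energy at M06-2X/def2-TZVP//B3LYP-D3(BJ)/def2-SVP in the gas phase. The second comes to a reaction energy of -15.4 kcal/mol between the reactant and the product, each at its lowest located minimum, in electronic energy at ωB97M-V/def2-TZVP//B3LYP-D3(BJ)/def2-SVP in the gas phase.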